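At first sight of `C1C(=CC(=O)[C@@H](C(OCC)=O)[C@@H]1C)N[c:2]1[cH:9][cH:5]c(c(c1Cl)Cl)Cl.[CH3:3]>>O=C1[C@@H](C(OCC)=O)[C@H](C)CC(N[C:2]2=C(Cl)C(Cl)=C([CH:5][C@H:9]2[CH3:3])Cl)=C1`, the forecaster thought of a small radical meeting an unsubstituted ring carbon. The drawing shows an attack of a small carbon radical on a ring carbon of a six-membered aromatic ring. In the substrate the nitrogen stands on C2, three chlorine atoms occupy the next three ring carbons, and C5 and C9 carry hydrogen. C9 lies between C2 and C5, and the bond C9-C3 forms to the methyl carbon C3.

The forecaster pictured C9 changing from planar to tetrahedral. It reasoned that the new carbon-carbon bond would more than repay the loss of the aromatic ring, and it expected an early transition state. The methyl radical should be weakly nucleophilic, with no strong polar preference. With only hydrogen on C9, the attacked carbon should be easy to reach. The forecaster argued that the nitrogen lone pair could stabilise radical character on C2, though conjugation with the carbonyl system would dampen that help. The three chlorines should withdraw electrons from the ring, which would slightly favour attack by a nucleophilic radical. The forecaster judged that these effects would lower the barrier slightly relative to benzene. It assumed that the large, polarizable substrate would add some dispersion attraction at the transition state. An early transition state should leave the forming C9-C3 bond long, well beyond a normal single bond. The forecaster inferred that the lowered barrier would put C9-C3 at a slightly greater distance than in methyl additions to plain aromatic rings.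

Values are gas-phase electronic energy, counted from the separated molecules. The source of both geometries and energies is OrbMol v2 (a neural network potential).

This step carries a -20.7 kcal/mol reaction energy between the separated, relaxed molecules of the two sides. The addition of the methyl radical to C9 has a barrier that comes to 8.1 kcal/mol, and the blind guess of 6.5 kcal/mol for the barrier ended up 1.6 kcal/mol too low. The barrier comes from one initial conformer.

Now the geometry of the ring. The substrate shows C9-C5 measuring 1.38 Å at the start of the path and C2-C9 at 1.39 Å at the reactant end. The adduct shows C9-C5 measuring 1.49 Å at the product end and C2-C9 at 1.51 Å at the end of the path, beside a C9-C3 length of 1.54 Å at the path's product end. The saddle point carries a C9-C5 distance of 1.41 Å at the transition state and C2-C9 at 1.42 Å in the transition structure. Beside them stands C9-C3 at 2.21 Å in the transition structure, and the forecast of 2.31 Å for C9-C3 turned out 0.10 Å too long. The potential was fitted to ωB97M-V/def2-TZVPD. To agree with DFT on similar steps, the energy of the separated reactants was raised by four tenths of a kcal/mol.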